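Every bond stays in place on both sides of the step you ask about, and the fused aromatic rings, the fluorinated benzene ring, the far amide and the methylpyrimidine keep all their connections. Here is the molecule: `C1C(CO1)([C:5](=[O:9])[N:2]1[CH2:3][CH2:6][CH2:8][C@@H:1]([c:7]2n3ccnc(N)c3c(-c3c(F)cc(cc3)C(Nc3nccc(C)n3)=O)n2)[CH2:4]1)C`. The step is a piperidine ring moving out of its chair. Its atoms run C1-C4-N2-C3-C6-C8 and back to C1. The energies and structures were produced by OrbMol v2, which is a neural network potential.

Now read the groups on that ring with me. C1 carries C7, a carbon of the fused aromatic system, and that system bears an amino group and leads out to the rest of the molecule. N2 carries C5, an amide carbon bonded to O9 and to an oxetane ring with a methyl group. C4 lies between these two substituted atoms, and C3, C6 and C8 carry hydrogens alone.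

The drawing leaves several questions open, so take them in turn. Which chair is the start, with C7 axial or equatorial on C1? The chair is the one in which C7 on C1 is axial. The path starts from this chair, which need not be the lower one. Into what shape does the ring fold? A chair stands at the start and a twist-boat at the end. How deep is the pucker along the way? The ring's puckering amplitude is 0.56 Å in the chair, 0.59 Å at the top of the barrier and 0.79 Å in the twist-boat. Does N2 stay pyramidal as the ring moves? The sum of the three bond angles at N2 moves from about 355° through 359° at the top of the barrier to about 360°. Does the amide stay planar about N2-C5 on the way over? The departure from flat about N2-C5 is about 5° at the top of the barrier. The potential mimics ωB97M-V/def2-TZVPD.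

What does the step cost? Energies are gas-phase electronic energy, measured from the first minimum. The ring passes over a saddle point 9.4 kcal/mol above the start. The barrier comes from one initial conformer. The step ends 4.7 kcal/mol above its start. The twist-boat then faces 4.7 kcal/mol for the reverse step. Other ways out of this chair, and the other chair, were not computed.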